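Bonds to keep track of in `C/[N:8]=[C:4](\C)[O:5][C:1](=O)c1ccc([N+](=O)[O-])cc1>>C[N:8]([C:4](C)=[O:5])[C:1](=O)c1ccc([N+](=O)[O-])cc1`: N8-C1 and O5-C1. The step drawn here, read from left to right, is a Mumm rearrangement.

The left side is one open-chain molecule, an isoimide. O5 bridges C4 and C1, with C4-N8 drawn as a double bond and C4-O5 as a single bond. C1 is the carbonyl carbon of a para-nitrobenzoyl group, with the nitro group para to the ring carbon that bears C1. One methyl group sits on N8 and another on C4, and nothing joins N8 to C1 on this side.

The right side is also one open-chain molecule, an imide, with the same atoms in a new connection, an isomer of the left side. Here N8 is the bridging atom, with three single bonds to carbon, two of them to the carbonyl carbons C1 and C4. N8-C1 is the new bond, the one bond that forms. O5-C1 is lost, the one bond that breaks. In the same step, C4-N8 drops to a single bond and C4-O5 rises to a double bond. On the right, O5 is a carbonyl oxygen bound to C4 alone, part of an acetyl group on N8.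

The class is one in which one molecule becomes another; a reaction energy here is the product side's energy less the reactant side's, taken between the reactant and the product, each at its lowest located minimum; a single level serves throughout, B3LYP-D3(BJ)/def2-SVP in the gas phase, for geometries and harmonic frequencies too. This step's reaction energy: -14.3 kcal/mol in electronic energy, -13.7 kcal/mol with zero-point energy; the correction is +0.6 kcal/mol. Every vibration keeps some energy even at absolute zero, its zero-point energy; no molecule is gained or lost here, so the correction reflects stiffer or softer vibrations, not more or fewer of them. Whatever the class, over 14,077 computed steps in which one molecule becomes another, the largest with 26 non-hydrogen atoms, 0.0 kcal/mol is the median correction, and from -0.9 kcal/mol to +1.8 kcal/mol lie four in five; for a step whose class is not counted, that gives: the electronic reaction energy as it stands, margin 1.8 kcal/mol. Within the class, over 147 counted steps, the correction has its median at +0.9 kcal/mol; +0.4 kcal/mol to +1.1 kcal/mol holds four of five; this step lies inside that range. On a further step of the class the estimate of the reaction energy with zero-point energy is its electronic reaction energy plus 0.9 kcal/mol, give or take 0.5 kcal/mol, that range's farthest reach from its median; such a margin covers the correction alone and says nothing of how accurate either reaction energy is. On this step the coarser rule adds nothing: -14.3 kcal/mol against -13.7 kcal/mol computed, 0.6 kcal/mol apart, inside the coarser rule's margin of 1.8 kcal/mol. With the class known, -14.3 kcal/mol plus 0.9 kcal/mol comes to -13.4 kcal/mol, which leaves 0.3 kcal/mol to the computed -13.7 kcal/mol, inside the class's margin of 0.5 kcal/mol; on this step the class's rule is the closer of the two.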